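Groups at the reacting atoms, read straight off the drawing: `O=c1o[cH:7][cH:4][cH:1][c:3]1C(F)(F)F.C1CC1[C:8]#[CH:6]>>O=C1O[C@@H:7]2[CH:4]=[CH:1][C@@:3]1(C(F)(F)F)[C:8](C1CC1)=[CH:6]2`. As drawn, from left to right, this step is a Diels-Alder reaction of a 2-pyrone with an alkyne.

Two molecules stand on the left. The pyrone is a six-membered ring holding one oxygen atom and a carbonyl group. C3 carries the trifluoromethyl group, and the carbonyl group sits next to it. C7 carries a hydrogen, and the ring oxygen sits next to it. C3 and C7 are linked through C1 and C4 on one side of the ring and through the carbonyl carbon and the ring oxygen on the other. The alkyne is a terminal one: C8 carries the cyclopropyl group and C6 carries a hydrogen.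

One molecule stands on the right, a bridged bicycle with three bridges of two atoms each. Two bonds form. C3-C8 joins the alkyne carbon with the cyclopropyl group to the ring carbon with the trifluoromethyl group. C7-C6 joins the terminal alkyne carbon to the ring carbon beside the oxygen. C3 and C7 are the bridgeheads of the product, each drawn as a stereocentre. No bond breaks as drawn. Taking the pyrone ring with alternating bonds, C3-C1 drops to a single bond, C4-C7 drops to a single bond, and C1-C4 rises to a double bond. C8-C6 is a triple bond on the left and a double bond on the right.

Both reaction energies are differences between the separate, relaxed molecules of the two sides, product side less reactant side; the class is one in which two molecules become one; geometries, harmonic frequencies and energies are all computed at B3LYP-D3(BJ)/def2-SVP in the gas phase; each species counts as an ideal gas at 1 atm, 298.15 K. In electronic energy the reaction energy is -37.6 kcal/mol, in free energy -19.0 kcal/mol: this step's correction comes to +18.6 kcal/mol. By itself the entropy term is +15.8 kcal/mol: of two molecules' translation and rotation only one molecule's is left in the product; the remaining +2.8 kcal/mol of the correction comes from zero-point energy and thermal enthalpy. Across all classes, over 22,021 computed steps in which two molecules become one (none larger than 28 non-hydrogen atoms), the median of the corrections is +18.1 kcal/mol and four in five fall between +16.1 kcal/mol and +19.7 kcal/mol; for a similar step of a class not counted here: add 18.1 kcal/mol to its electronic reaction energy; margin 2.0 kcal/mol. That count is mostly of cycloadditions, though, and a whole class of any kind can lie outside its margin, often at about 15 kcal/mol. Among 389 counted steps of this class the median correction is +18.1 kcal/mol; +16.6 kcal/mol to +18.9 kcal/mol holds four in five; this step lies inside that range. The class's rule gives a further step's reaction energy in free energy as its electronic reaction energy plus 18.1 kcal/mol, give or take 1.5 kcal/mol, as far as that range reaches from the median; a margin here is on the correction alone, not on the reaction energy's own accuracy. This step by the coarser rule: -19.5 kcal/mol, against -19.0 kcal/mol from the calculation, a gap of 0.5 kcal/mol, inside that rule's margin of 2.0 kcal/mol. The class's rule yields -37.6 kcal/mol plus 18.1 kcal/mol, that is -19.5 kcal/mol, and leaves 0.5 kcal/mol to the computed -19.0 kcal/mol: inside the class's margin of 1.5 kcal/mol; the two estimates are equally close.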